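The forecaster saw two structures and thought of a three-atom unit meeting a two-atom unit. The step as drawn is `COC[C:3](COC)=[S+:2][O-:7].FC(F)(F)[C:5]#[C:8]C(F)(F)F>>COC[C:3]1(COC)[S:2][O:7][C:8](C(F)(F)F)=[C:5]1C(F)(F)F`.

As drawn, from left to right, this step is a 1,3-dipolar cycloaddition of a sulfine (a thiocarbonyl oxide) to an alkyne.

Partner A is `COC[C:3](COC)=[S+:2][O-:7]`, which bears S2, C3 and O7, and partner B is `FC(F)(F)[C:5]#[C:8]C(F)(F)F`, which bears C5 and C8.

What can be read off the drawing? C3 carries two methoxymethyl groups and a double bond to S2. S2 bears a formal positive charge and O7 a formal negative charge. C5 and C8 are the carbons of the triple bond, and each carries a trifluoromethyl group. The product is a five-membered ring of C3, S2, O7, C8 and C5. Two new bonds must form, C3-C5 and O7-C8. C3-S2 drops to a single bond and C5-C8 drops to a double bond.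

How long should the two new bonds be at the saddle point? The forecaster reasoned that the two trifluoromethyl groups leave the alkyne short of electrons. It reasoned that donation from the sulfine should control the approach. The forecaster expected the two methoxymethyl groups on C3 to resist that approach and to keep C3-C5 fairly long. It thought the oxygen end less nucleophilic than C3 (probably a mistake, as the oxygen is usually the more nucleophilic end of a sulfine), and it expected O7-C8 to stay the longer of the two new bonds.

How high should the barrier be? The forecaster reasoned that a good electronic match would offset the burden of the groups at C3. It assumed that counting from the complex would spare part of the entropy cost. It concluded with a single figure for the barrier in free energy.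

Where should the saddle point sit? The forecaster judged that such lengths would put it between reactant and product, and it called that central.

Now the calculation, beginning with the shape of the path. The path has a single stage.

How high is the climb? Unless something else is named, an energy here is a free energy (low modes after Grimme, 1 atm) at ωB97M-V/def2-TZVP on geometries from B3LYP-D3(BJ)/def2-SVP in the gas phase, and a barrier is counted from the complex of the two partners. The closed ring lies at the end of a reaction energy in free energy (low modes after Grimme, 1 atm) between the minima at the two ends of the path at ωB97M-V/def2-TZVP//B3LYP-D3(BJ)/def2-SVP in the gas phase that comes to -48.0 kcal/mol. Reaching the saddle point costs a barrier of 19.6 kcal/mol in free energy (low modes after Grimme, 1 atm) above the complex of the two partners at ωB97M-V/def2-TZVP//B3LYP-D3(BJ)/def2-SVP in the gas phase. The blind forecast of 20.0 kcal/mol for the barrier in free energy (low modes after Grimme, 1 atm) above the complex of the two partners at ωB97M-V/def2-TZVP//B3LYP-D3(BJ)/def2-SVP in the gas phase was 0.4 kcal/mol too high, which counts as a hit.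

How open is the ring at the saddle point? The optimised structure has C3-C5 measuring 2.45 Å at the transition state. The forecast of 2.25 Å for C3-C5 was 0.20 Å too short. The carbon-oxygen contact shows O7-C8 measuring 1.99 Å. The forecast of 2.40 Å for O7-C8 was 0.41 Å too long. The finished ring has C3-C5 measuring 1.52 Å at the product end of the path and O7-C8 measuring 1.33 Å.

What do the two molecules pay to take up that shape? The electronic distortion energy of partner A at B3LYP-D3(BJ)/def2-SVP in the gas phase, 10.0 kcal/mol, is smaller than that of partner B, 13.6 kcal/mol. Set against this stands an electronic interaction energy of -22.7 kcal/mol between the two distorted partners at the transition state at B3LYP-D3(BJ)/def2-SVP in the gas phase.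

How far have the bonds come at the saddle point? Charges are IAO charges and bond orders are Wiberg bond orders in the IAO basis, at B3LYP-D3(BJ)/def2-SVP. The two new bonds show C3-C5 with a bond order of 0.23 at the transition state and O7-C8 with a bond order of 0.35. Beside them stand C3-S2 with a bond order of 1.39, C5-C8 with a bond order of 2.41 and S2-O7 with a bond order of 1.12. C3-C5 has made 23% of its change in bond order, and O7-C8 has made 30% of its change in bond order. On average the two forming bonds stand at 26% of their change in bond order, with a synchronicity of 0.87 at the transition state. The blind forecast that the transition state would be central does not hold: the saddle point is early.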